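Which groups sit on or next to the reacting atoms in `C=CC[N+:7](=[CH2:4])[O-:5].C[C:2]([N+](=O)[O-])=[CH2:6]>>C=CC[N:7]1[CH2:4][C@@:2](C)([N+](=O)[O-])[CH2:6][O:5]1`? As drawn, from left to right, this step is a 1,3-dipolar cycloaddition of a nitrone to an alkene.

What does the nitrone `C=CC[N+:7](=[CH2:4])[O-:5]` carry? Its nitrogen N7 bears an allyl group, a three-carbon chain that ends in a terminal double bond. N7 is double-bonded to C4 and single-bonded to O5, with a formal positive charge on N7 and a formal negative charge on O5. C4 is a bare methylene end, with two hydrogens and no substituent.

What does the alkene `C[C:2]([N+](=O)[O-])=[CH2:6]` carry? Its two double-bonded carbons differ. C2 bears a methyl group and a nitro group, the nitro group attached through its nitrogen. C6 is a methylene end with two hydrogens.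

Which bonds change? Two bonds form. C4-C2 links the methylene end of the nitrone to the carbon of the alkene that bears the methyl and nitro groups. O5-C6 links the oxygen of the nitrone to the methylene end of the alkene. C4-N7 drops to a single bond, and C2-C6 drops to a single bond. N7-O5 is drawn as a single bond on both sides. The allyl double bond stands outside these changes.

What is new in the product `C=CC[N:7]1[CH2:4][C@@:2](C)([N+](=O)[O-])[CH2:6][O:5]1`? A ring of five atoms is new: N7, C4, C2, C6 and O5. C2 now bears four different groups, methyl, nitro, C4 and C6, and is drawn with one configuration. N7 keeps its allyl group, and both N7 and O5 are drawn without formal charge.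

Gas phase, electronic energies, barriers from the separated molecules; the geometries come from B3LYP-D3(BJ)/def2-SVP. The transition state computed for this step is the exo one; the endo one lies lower in energy. +5.3 kcal/mol: by so much this step's barrier moves from B3LYP-D3(BJ)/def2-SVP, 2.5 kcal/mol, to B3LYP-D3(BJ)/def2-TZVP, 7.8 kcal/mol. Its class, 299 steps computed alike, has a median of +5.5 kcal/mol for that change, with eight of ten from +4.3 kcal/mol to +6.6 kcal/mol: this step lies inside that span. For a next step of this class computed alike: add the class's median to the barrier at B3LYP-D3(BJ)/def2-SVP and allow for 1.2 kcal/mol: so near the sum came to the barrier at B3LYP-D3(BJ)/def2-TZVP in eight of ten or more of these steps. On this step itself 2.5 kcal/mol with the median added gives 8.0 kcal/mol, 0.2 kcal/mol from the 7.8 kcal/mol at B3LYP-D3(BJ)/def2-TZVP: within that allowance.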